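What is the barrier of this step, and what do I allow for on a next step like it?

Let us begin with what the drawing shows at the reacting atoms in the step `Cl[C@H:8]1[CH2:1][CH:6]=[N:7]1>>Cl/[CH:8]=[N:7]\[CH:6]=[CH2:1]`.

As drawn, from left to right, this step is a four-electron ring opening of a 1-azetine.

The reactant is a four-membered ring, and its ring atoms run C8, C1, C6, N7 and back to C8. C8 carries the chlorine and one hydrogen, and it is drawn as a stereocentre with a defined configuration. Its two ring neighbours are C1 and N7. C1 is a methylene group, bonded to C8 and to C6. C6 carries one hydrogen and is doubly bonded to N7. N7 carries no hydrogen and no group of its own: its single bond to C8 and its double bond to C6 are all the bonds it has. The chlorine is the one substituent in the molecule, and it stands on a reacting atom.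

Every bond of the ring changes. C1-C8 breaks, and that opens the ring. C1-C6 rises to a double bond. N7-C8 rises to a double bond. C6-N7 drops to a single bond.

What is new in the product, `[CH2:1]=[CH:6]/[N:7]=[CH:8]\Cl`, is an open chain with two double bonds, and N7 links them. C1 is now a methylene end. C8 now forms the other end of the chain, bearing the chlorine and its hydrogen, and it is no longer a stereocentre.

Counted from the reactant at its lowest located minimum: electronic energies, gas phase, geometries from B3LYP-D3(BJ)/def2-SVP throughout.

At B3LYP-D3(BJ)/def2-SVP this step's barrier is 41.1 kcal/mol, at ωB97M-V/def2-TZVP 45.0 kcal/mol: a move by +3.9 kcal/mol.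

Over 328 steps of the class, computed alike, that change has a median of +3.7 kcal/mol; its middle eight tenths run from +2.7 kcal/mol to +5.3 kcal/mol: this step lies inside that span.

For a next step of this class computed alike: add the class's median to the barrier at B3LYP-D3(BJ)/def2-SVP and allow for 1.6 kcal/mol: so near the sum came to the barrier at ωB97M-V/def2-TZVP in eight of ten or more of these steps.

Held against this step: the sum, 44.8 kcal/mol, lies 0.2 kcal/mol from the barrier at ωB97M-V/def2-TZVP, 45.0 kcal/mol: inside the allowance.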